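Bonds to make and break in `Clc1ccc([C@H:9]2[CH:2]=[CH:5][CH2:6]2)cc1>>Clc1ccc(/[CH:9]=[CH:2]/[CH:5]=[CH2:6])cc1`: C9-C6 breaks, C9-C2 and C5-C6 each rise to a double bond, and C2-C5 drops to a single bond. As drawn, from left to right, this step is an electrocyclic ring opening of a cyclobutene.

Start with the reactant, `Clc1ccc([C@H:9]2[CH:2]=[CH:5][CH2:6]2)cc1`. Its ring has four carbons, running C9, C2, C5, C6, with C6 bonded back to C9. C2 and C5 carry the ring's one double bond, and each of them bears one hydrogen. C6 is the ring's methylene carbon, with two hydrogens and no other substituent. C9 bears one hydrogen and a para-chlorophenyl group, and it is the one stereocentre as drawn. So the two ends of the breaking bond C9-C6 differ: one end carries the aryl group, the other carries two hydrogens. C9 is also the ring carbon bonded to the alkene carbon C2, which puts the aryl group directly on an atom of the bond C9-C2. The benzene ring and its chlorine have no bond on the list of changes. No hydrogen moves either: each of the four reacting carbons keeps the hydrogens it has, and reactant and product are isomers.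

The product, `[CH2:6]=[CH:5]/[CH:2]=[CH:9]/c1ccc(Cl)cc1`, is an open chain with the ring gone and the stereocentre at C9 gone with it. What is new is a butadiene: the C9-C2 double bond is drawn trans and carries the aryl group on C9, and the C5-C6 double bond ends in a terminal methylene at C6.

Barriers from the reactant at its lowest located minimum, in electronic energy, in the gas phase, on geometries optimised at B3LYP-D3(BJ)/def2-SVP. Between M06-2X/def2-TZVP and ωB97M-V/def2-TZVP this step's barrier moves by +0.9 kcal/mol: from 30.4 kcal/mol to 31.3 kcal/mol. Its class, 208 steps computed alike, has a median of +0.3 kcal/mol for that change, with eight of ten from 0.0 kcal/mol to +0.9 kcal/mol: this step lies at the upper edge of that span. A small median move, +0.3 kcal/mol: on a next step of this class computed alike allow for 0.6 kcal/mol around the barrier at M06-2X/def2-TZVP with the median added: so near the sum came to the barrier at ωB97M-V/def2-TZVP in eight of ten or more of these steps. Held against this step: the sum, 30.7 kcal/mol, lies 0.6 kcal/mol from the barrier at ωB97M-V/def2-TZVP, 31.3 kcal/mol: inside the allowance.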